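Student: What happens when these two molecules meet, and how hard is it for them?

Tutor: Here is the reaction as drawn: `CC[C:9]#[C:2]CC.C[S:3][OH:7]>>CC/[CH:9]=[C:2](\CC)[S@@:3](C)=[O:7]`. Begin with what sits on the reacting atoms. C2 and C9 are the two carbons of the triple bond, and each carries an ethyl group. S3 carries a methyl group and O7, and O7 carries H7.

As drawn, from left to right, this step is a syn addition of a sulfenic acid to an alkyne over five centres, giving the vinyl sulfoxide.

Partner A is `CC[C:9]#[C:2]CC`, which bears C2 and C9, and partner B is `C[S:3][OH:7]`, which bears H7, S3 and O7. Reading the two sides against each other, C9-H7 and C2-S3 form, and O7-H7 breaks. C9-C2 is drawn triple on the left and double on the right, and S3-O7 goes from single to double.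

That leaves several open questions. How long are these three bonds at the transition state? How far has each one come? Does H7 leave O7 while it arrives at C9? Is there an intermediate on the way?

Take the geometry to begin with: the optimised saddle point has lengths of 1.39 Å for C9-H7 and 2.39 Å for C2-S3 and 1.21 Å for O7-H7 at the transition state. To measure progress, note that charges are IAO charges and bond orders are Wiberg bond orders in the IAO basis, at B3LYP-D3(BJ)/def2-SVP. On average the three forming and breaking bonds stand at 44% of their change in bond order at the transition state, and the saddle point is central. For the hydrogen, O7-H7 and C9-H7 are about equally far along at the transition state, and along the path O7-H7 and C9-H7 change together. The motion across the saddle point is a single imaginary frequency of 1121i cm-1. Within that motion, of the stretching of the three forming and breaking bonds in the imaginary mode, C9-H7 makes up 51%. The path runs in one stage.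

Which partner gives electrons? Partner B has given up 0.12 e of charge at the transition state, and partner A has taken up 0.12 e of charge at the transition state.

Now for energies. Note the convention: unless something else is named, an energy here is an electronic energy at ωB97M-V/def2-TZVP on geometries from B3LYP-D3(BJ)/def2-SVP in the gas phase and a barrier is counted from the complex of the two partners. What does it cost to bend each partner into shape? In the calculation, the electronic distortion energy of partner B at B3LYP-D3(BJ)/def2-SVP in the gas phase, 25.0 kcal/mol, is larger than that of partner A, 17.7 kcal/mol. Next comes an electronic interaction energy of -33.2 kcal/mol between the two distorted partners at the transition state at B3LYP-D3(BJ)/def2-SVP in the gas phase.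

So how high is the barrier? The computed answer is a 23.0 kcal/mol barrier above the complex of the two partners, in electronic energy at ωB97M-V/def2-TZVP//B3LYP-D3(BJ)/def2-SVP in the gas phase.

And where does the step finish? The path closes with a reaction energy that comes to -18.1 kcal/mol between the minima at the two ends of the path, in electronic energy at ωB97M-V/def2-TZVP//B3LYP-D3(BJ)/def2-SVP in the gas phase.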